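Which bonds have to be made and broken in `COC(=O)C[S:7][O:9][CH2:1][C:6]#[CH:2]>>COC(=O)C[S@@:7]([CH:2]=[C:6]=[CH2:1])=[O:9]`? C2-S7 has to form and C1-O9 has to break. As drawn, from left to right, this step is a [2,3]-sigmatropic rearrangement of a propargylic sulfenate to an allenyl sulfoxide. What do you have on the left? You have an open chain. S7 is bonded to O9 and to a methylene group, and that methylene carries a methyl ester group. O9 is bonded to C1, a carbon with two hydrogens. C1 is bonded to C6, and C6 is joined by a triple bond to C2, which bears one hydrogen. And on the right? You have a sulfoxide: S7 carries O9 through a double bond, the methylene of the ester arm, and the new bond to C2, and S7 is drawn with a defined configuration. C2, with its one hydrogen, is double-bonded to C6, and C6 is double-bonded to C1, a methylene end, which gives you an allene. Where does the sulfur land? It lands on C2, at the opposite end of the three-carbon unit from the C1-O9 bond that is lost. At the transition state the reacting atoms form a ring of five atoms.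

One set of geometries, optimised at B3LYP-D3(BJ)/def2-SVP, serves both levels; each reaction energy is taken between the reactant and the product, each at its lowest located minimum; electronic energies in the gas phase are used throughout. From B3LYP-D3(BJ)/def2-SVP to B3LYP-D3(BJ)/def2-TZVP this step's reaction energy goes from 3.6 kcal/mol to -9.0 kcal/mol; the shift is -12.6 kcal/mol; the two levels give the reaction energy opposite signs. Among the 89 steps counted for this class, the shift has a median of -11.8 kcal/mol, eight of ten from -12.8 kcal/mol to -11.3 kcal/mol; among those counted, this step lies inside that span. Given a further step of the class, its reaction energy at B3LYP-D3(BJ)/def2-SVP less 11.8 kcal/mol stands for the one at B3LYP-D3(BJ)/def2-TZVP; the margin is 1.0 kcal/mol, that span's farthest reach from its median; the margin is on the shift between the two levels alone, not on how accurate either level is. For this step the rule yields 3.6 kcal/mol less 11.8 kcal/mol, that is -8.2 kcal/mol; the value computed at B3LYP-D3(BJ)/def2-TZVP is -9.0 kcal/mol; the difference, 0.8 kcal/mol, is inside the margin.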